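`COC(=O)C[C:2]#[N+:7][S-:5].FC(F)(F)[N:6]=[CH2:9]`

Start with the left-hand partner and ask what sits on its reacting atoms. What does C2 carry? It is triply bonded to N7, and its other neighbour is a methylene carbon that bears the ester group. N7 has the formal plus charge. S5, at the end of the chain, has the formal minus charge and is bonded to N7 alone. Now the right-hand partner: what do you find on N6? The trifluoromethyl group, and a double bond to C9, which is a methylene end with two hydrogens. Here is the reaction as drawn: `COC(=O)C[C:2]#[N+:7][S-:5].FC(F)(F)[N:6]=[CH2:9]>>COC(=O)C[C:2]1=[N:7][S:5][N:6](C(F)(F)F)[CH2:9]1`. As drawn, from left to right, this step is a 1,3-dipolar cycloaddition of a nitrile sulfide to an imine. This way round is one of two ways in which these two partners could add; calculation alone does not settle which way such partners take in an experiment.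

What has to change? Two bonds form, C2-C9 and S5-N6. The link C2-N7 is triple on the left of the arrow and double on the right, and C9-N6 drops to a single bond. Trace the new ring with your finger and you pass through C2, N7, S5, N6 and C9. What stays outside it? The ester group on its methylene carbon, and the trifluoromethyl group on N6. Which atoms in the drawn product carry a formal charge? None of them. What the drawing leaves open is the height of the path and the place of its top.

Unless the sentence names something else, read every energy as electronic energy at B3LYP-D3(BJ)/def2-SVP in the gas phase and every barrier as measured from the complex of the two partners. By bond order is meant the Wiberg bond order in the IAO basis.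

Look at the atom pairs C2 and C9, and S5 and N6: at 26% of the stretch of the path in which the bonds change, the electronic energy at B3LYP-D3(BJ)/def2-SVP in the gas phase is 12.6 kcal/mol above the complex of the two partners, with C2-C9 at 2.25 Å (bond order 0.21), S5-N6 at 2.76 Å (0.15). Where does the transition state lie? The transition state is reached at 35% of the stretch of the path in which the bonds change. How high does it stand? The climb comes out as a barrier of 13.6 kcal/mol above the complex of the two partners, in electronic energy at B3LYP-D3(BJ)/def2-SVP in the gas phase. Beside it stands a barrier of 17.1 kcal/mol above the complex of the two partners, in electronic energy at ωB97M-V/def2-TZVP//B3LYP-D3(BJ)/def2-SVP in the gas phase. Does this transition state count as early or late? Early or late is judged here by the bond orders: on average the two forming bonds have come 31% of their way at the transition state (early under 40%, late over 60%), which makes it early; the place on the way, in per cent of the stretch, is a second measure. The path has a single stage.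

Now go on past the top and keep your eye on C2-C9 and S5-N6: at 99% of the stretch of the path in which the bonds change, the electronic energy at B3LYP-D3(BJ)/def2-SVP in the gas phase is 19.9 kcal/mol below the complex of the two partners, with C2-C9 at 1.53 Å (bond order 0.97), S5-N6 at 1.96 Å (0.81). From the point at 99% of that stretch the energy has 6.0 kcal/mol yet to fall to the minimum at the product end of the path. The calculation gives a -25.9 kcal/mol reaction energy between the minima at the two ends of the path, in electronic energy at B3LYP-D3(BJ)/def2-SVP in the gas phase. On the same geometries the more reliable ωB97M-V/def2-TZVP gives this step a reaction energy of -36.5 kcal/mol.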